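The bonds to be made and broken can be read from `CCOC[C:2]#[CH:3].C[S:7][OH:6]>>CCOC/[CH:2]=[CH:3]/[S@:7](C)=[O:6]`: O6-H6 breaks, C2-H6 forms with H6 passing from O6 to C2, and C3-S7 forms between the terminal alkyne carbon and sulfur. One molecule is a terminal alkyne with a triple bond between C2 and C3; C3 carries one hydrogen, and C2 carries a methylene group attached to the oxygen of an ethyl ether. The other molecule is methanesulfenic acid, in which S7 carries a methyl group and O6, and O6 carries H6. In the product, a vinyl sulfoxide, C2 and C3 are joined by a double bond drawn in the (E) form. C2 now bears the former H6, C3 now bears S7, and S7 is a stereogenic centre drawn with a double bond to O6.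

This reaction's class has a card (the numbers of one class's reactions, counted together), which rests on 30 reactions of our own computing; each is, as drawn, a syn addition of a sulfenic acid to an alkyne over five centres, giving the vinyl sulfoxide; without exception they pair a terminal alkyne with methanesulfenic acid or another sulfenic acid; where a reaction has more than one path, the card counts the one that forms the new stereogenic double bond in the (E) form; their size: 6 to 12 non-hydrogen atoms in all. A barrier counts from the separated molecules; all energies are electronic, at ωB97M-V/def2-TZVP//B3LYP-D3(BJ)/def2-SVP in the gas phase. The card's barriers: median 14.8 kcal/mol; eight in ten from 10.9 kcal/mol to 16.9 kcal/mol. Tried on its own members, each left out in turn, the median of the others misses the calculated barrier by 1.7 kcal/mol on the mean; 60% of these estimates lie within two kcal/mol. Made without this reaction, the estimate is 14.7 kcal/mol. Calculated, this reaction's barrier is 14.9 kcal/mol. The range of eight in ten of the card's barriers has this one inside it. The estimate stands 0.2 kcal/mol too low, which is smaller than the 1.7 kcal/mol that the card errs by on the mean. At the saddle point, for C2-H6 the card's middle eight tenths run from 1.43 Å to 1.56 Å, the card's estimate is 1.46 Å, the calculated length 1.46 Å; for C3-S7 the card's middle eight tenths run from 2.31 Å to 2.37 Å, the card's estimate is 2.34 Å, the calculated length 2.31 Å; for O6-H6 the card's middle eight tenths run from 1.10 Å to 1.17 Å, the card's estimate is 1.16 Å, the calculated length 1.16 Å.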